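Exam question: how high is the barrier of the step `CN(C)C(=O)[C:1]#[N+:8][S-:7].CS[CH:5]=[CH2:9]>>CS[C@H:5]1[C:1](C(=O)N(C)C)=[N:8][S:7][CH2:9]1`, and on which choices does the number rest?

Two bonds form, C1-C5 and S7-C9. C1-N8 drops to a double bond, C5-C9 drops to a single bond, and no bond breaks altogether. In the reactant on the left C1 carries the dimethylamide group, N8 a formal positive charge and S7 a formal negative one; in the alkene C5 carries the methylthio group and C9 is the methylene end. The product is neutral and holds a five-membered ring. As drawn, from left to right, this step is a 1,3-dipolar cycloaddition of a nitrile sulfide to an alkene.

Three questions stay open. From which starting point is the barrier counted? How far does its value move from one level of theory to another on the same geometries? Where does the step lead?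

Throughout, barriers are counted from the separated molecules; unless something else is named they are given in electronic energy, in the gas phase, at ωB97M-V/def2-TZVP//B3LYP-D3(BJ)/def2-SVP. The step has a barrier in electronic energy above the separated molecules at ωB97M-V/def2-TZVP//B3LYP-D3(BJ)/def2-SVP in the gas phase that comes to 6.6 kcal/mol.

Two starting points are open here: the separated molecules and the complex that the two partners form. The complex gives the step a barrier in electronic energy above the complex of the two partners at ωB97M-V/def2-TZVP//B3LYP-D3(BJ)/def2-SVP in the gas phase that comes to 15.5 kcal/mol. How far apart do the two zeros lie? In the calculation, counted from the complex of the two partners the barrier in electronic energy at B3LYP-D3(BJ)/def2-SVP in the gas phase is 11.9 kcal/mol higher than counted from the separated molecules. Keep basis-set superposition in mind: with a double-zeta basis, partners that sit close use each other's basis functions, so the complex and the saddle point both come out a few kcal/mol too low relative to the separated molecules.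

Next comes the level of theory. With the saddle point and the minima on both sides kept as optimised at B3LYP-D3(BJ)/def2-SVP, the barrier in electronic energy above the separated molecules in the gas phase comes to 2.4 kcal/mol at B3LYP-D3(BJ)/def2-SVP, 6.2 kcal/mol at M06-2X/6-311+G(d,p), 8.2 kcal/mol at M06-2X/def2-TZVP, 4.8 kcal/mol at PBE0-D3(BJ)/def2-TZVP and 6.6 kcal/mol at ωB97M-V/def2-TZVP. Three of these levels also have a shift of their own against the level that produced the geometries. In the first comparison, going from B3LYP-D3(BJ)/def2-SVP to M06-2X/6-311+G(d,p)//B3LYP-D3(BJ)/def2-SVP, in electronic energy in the gas phase, raises the barrier, counted from the separated molecules, by 3.8 kcal/mol. In the second, going from B3LYP-D3(BJ)/def2-SVP to M06-2X/def2-TZVP//B3LYP-D3(BJ)/def2-SVP, in electronic energy in the gas phase, raises the barrier, counted from the separated molecules, by 5.8 kcal/mol. In the third, going from B3LYP-D3(BJ)/def2-SVP to PBE0-D3(BJ)/def2-TZVP//B3LYP-D3(BJ)/def2-SVP, in electronic energy in the gas phase, raises the barrier, counted from the separated molecules, by 2.4 kcal/mol.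

What remains is where the step leads. The path has a reaction energy of -45.3 kcal/mol in electronic energy between the minima at the two ends of the path at ωB97M-V/def2-TZVP//B3LYP-D3(BJ)/def2-SVP in the gas phase. The same path has a reaction energy of -35.4 kcal/mol in electronic energy between the minima at the two ends of the path at B3LYP-D3(BJ)/def2-SVP in the gas phase.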